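In `Fc1cc(F)cc([C:7]#[N+:6][N-:4][C:5](c2ccccc2)=[O:2])c1>>Fc1cc(F)cc(-[c:7]2[o:2][c:5](-c3ccccc3)[n:4][n:6]2)c1`, one bond has to be made, C7-O2, while N4-C5, C7-N6 and C5-O2 each change their order. As drawn, from left to right, this step is a ring closure of an N-acyl nitrile imine to a 1,3,4-oxadiazole.

The reactant is a neutral molecule with two formal charges, a positive one on N6 and a negative one on N4. Its reacting part is an open chain of five atoms, joined in the sequence C7, N6, N4, C5, O2. C7 is joined to N6 by a triple bond and bears a phenyl ring with two fluorine atoms, each meta to C7. N6 has C7 and N4 as its two neighbours, and N4 has N6 and C5. C5 is a carbonyl carbon: it holds O2 by a double bond and bears an unsubstituted phenyl ring. O2 is terminal, and none of the five chain atoms carries hydrogen. The ends of the chain are C7 and O2, so a bond between them closes a ring.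

C7-O2 is that new bond. C5-O2 drops to a single bond, and N4-C5 rises to a double bond. C7-N6, a triple bond as drawn, drops to a double bond. The nitrogen-nitrogen bond is drawn single on both sides, and the two benzene rings keep their bonds as drawn. Reactant and product are isomers: no atom enters or leaves.

The product holds a new five-membered ring of one oxygen, two nitrogen and two carbon atoms, and it is drawn with no formal charge. The difluorophenyl ring now stands on C7 of that ring and the phenyl ring on C5.

B3LYP-D3(BJ)/def2-SVP for energies, geometries and harmonic frequencies alike, an ideal gas at 298.15 K and 1 atm; in this class one molecule passes through the saddle point, and barriers count from the reactant at its lowest located minimum. A Gibbs free energy of activation adds to the electronic barrier the changes in zero-point energy, thermal enthalpy and, times minus the temperature, entropy. 6.3 kcal/mol in electronic energy, 7.1 kcal/mol in free energy: a correction of +0.8 kcal/mol. By itself the entropy term is +1.8 kcal/mol: on one molecule's way to the saddle point, translation and nearly all rotation stay as they were. Four in five of 97 counted reactions of the class show a correction from +0.4 kcal/mol to +1.4 kcal/mol, median +0.8 kcal/mol; here it lies inside that range. What to try on a further reaction of the class: add 0.8 kcal/mol, allow a margin of 0.6 kcal/mol; at least four cases in five stayed inside that. Here: 6.3 kcal/mol plus 0.8 kcal/mol makes 7.1 kcal/mol, against 7.1 kcal/mol computed: 0.0 kcal/mol apart, inside the margin.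

How often such an estimate holds was counted on some computed cases of the class; for further cases it may hold less often.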